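We begin with the bonds that form and break, and we put the whole step on the board: `[Au+:5]<-1(<-[C:1](#[C:3]1C)c1cc(ccc1[NH2:4])S(NC(=O)Nc1ccc(cc1)Cl)(=O)=O)<-[P:2](c1ccccc1)(c1ccccc1)c1ccccc1>>[Au:5]([C:1]1c2c([NH2+:4][C:3]=1C)ccc(S(NC(Nc1ccc(cc1)Cl)=O)(=O)=O)c2)<-[P:2](c1ccccc1)(c1ccccc1)c1ccccc1`. As drawn, C3-N4 forms, and Au5-C3 breaks. The origin of energies and structures is a neural network potential named OrbMol v2. Let us read the left side of the drawing atom by atom. C1 and C3 are the alkyne carbons; C3 carries a methyl group, and C1 sits on an aromatic ring. The neighbouring ring carbon bears N4, an amino group, and para to N4 the ring carries a sulfonyl urea that ends in a chlorophenyl group. The step is the closure of a five-membered ring by a neighbouring heteroatom on a gold-bound alkyne. The new ring holds C1, C3, N4 and the pair of aromatic carbons that link N4 to C1, and on the right of the drawing it is an indole frame with the methyl group on C3. The ligands on Au5 at the start include triphenylphosphine. Beside P2, Au5 holds the alkyne side-on through C1 and C3. The whole carries a single positive charge overall, and the counterion was left out. On the right of the drawing, N4 carries the positive charge as an ammonium centre, and Au5 is bonded to C1 and P2. This is one step of the cycle, from a complex taken as already formed. We put our questions on the board. How far apart are C3 and N4 at the top of the barrier? How does Au5 pass from holding C1 and C3 to holding C1 alone? What becomes of the C1-C3 link? What does the passage cost in energy?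

Now we take the shape, point by point. C3-N4 is 2.28 Å at the top of the barrier and 1.53 Å in the final form. Au5-C3 is 2.31 Å in the starting form, 2.85 Å at the top of the barrier and 3.12 Å in the final form. At the top of the barrier Au5-C1 comes to 2.11 Å; it is 2.30 Å in the starting form and 2.07 Å in the final form. C1-C3 goes from 1.22 Å through 1.26 Å at the top of the barrier to 1.33 Å. The angle Au5-C1-C3 reads 113° at the top of the barrier, against 75° in the starting form and 132° in the final form. The angle P2-Au5-C1 moves from 170° at the top of the barrier to 171° in the final form.

We turn to the energies. OrbMol v2 approximates ωB97M-V/def2-TZVPD; a small network trained at this level on similar steps corrected the electronic energies. The electronic energies hold no zero-point energy. Counting starts at the starting form, with gas-phase electronic energy, except where stated. We read an activation barrier of 17.4 kcal/mol in electronic energy. The path started from a single initial conformer. The same top carries a free energy barrier of 18.0 kcal/mol at 298 K and one atmosphere (low modes after Grimme). The thermal terms come from the potential without the correction. End minus start is -0.1 kcal/mol in electronic energy, too little to call one the lower. In free energy at 298 K the end lies at 4.3 kcal/mol against the start.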